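In `O=C1CC[N+:8](=[CH2:3])[N-:4]1.CC(=O)[C:1](C)=[CH2:7]>>CC(=O)[C@:1]1(C)[CH2:3][N:8]2CCC(=O)[N:4]2[CH2:7]1` two bonds have to form, C3-C1 and N4-C7. C3-N8 drops to a single bond, and C1-C7 drops to a single bond as well. The alkene in that drawing carries an acetyl group on C1. The second reaction keeps the partner `[CH2:3]=[N+:8]1CCC(=O)[N-:4]1` and takes `[CH2:7]=[C:1](C)S(C)(=O)=O` as its alkene, with a methylsulfonyl group on C1 in place of the acetyl group. Nothing else is altered. The varied group stands directly on an atom that gains a bond, and C1 is one end of the new C3-C1.

What has to be known? Does the swap touch the barrier at all, and in which direction? Does it reach only C3-C1, or N4-C7 at the other alkene carbon too? Does the charge on C1 differ? None of this can be read off the drawings, and each question needs its own number.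

Energies need a convention: the level is ωB97M-V/def2-TZVP//B3LYP-D3(BJ)/def2-SVP in the gas phase, the energies are given in electronic energy and a barrier is counted from the separated molecules, unless something else is named. Each member's transition state is the exo one; the endo paths are not compared here. On the barrier itself, from the acetyl member to the methylsulfonyl member the barrier in electronic energy above the separated molecules at ωB97M-V/def2-TZVP//B3LYP-D3(BJ)/def2-SVP in the gas phase goes down by 2.7 kcal/mol, from 8.7 kcal/mol to 6.0 kcal/mol.

A barrier difference names no bond. What has to be known next is how each transition state is built, one bond at a time. For that, the bond orders are of Wiberg's kind, in the IAO basis and the charges are IAO charges, at B3LYP-D3(BJ)/def2-SVP.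

Where on the path do the two saddle points lie? In the calculation, the transition state is early in both members.

The bond to ask about is C3-C1, at the carbon that bears the group, and it has to be weighed against N4-C7. At the transition state of the acetyl member, N4-C7 and C3-C1 are about equally far along, and at the transition state of the methylsulfonyl member, N4-C7 and C3-C1 are about equally far along.

Do the members part on these bonds, or on the charges at the other reacting atoms? Set side by side, the two members are about the same in the share of its change in bond order that C3-C1 has made, the share of its change in bond order that N4-C7 has made, the charge on C3, the charge on N4 and the charge on C7, all at the transition state.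

C1 remains, the atom carrying the varied group. What charge does it hold in each member? The charge on C1 at the transition state of the methylsulfonyl member, -0.28 e, is more negative than that at the transition state of the acetyl member, -0.08 e.

Where does each step end? The reaction energy in electronic energy between the separate, relaxed molecules of the two sides at ωB97M-V/def2-TZVP//B3LYP-D3(BJ)/def2-SVP in the gas phase for the acetyl member, -43.6 kcal/mol, is higher than that for the methylsulfonyl member, -47.8 kcal/mol.

One more check is owed: what barriers do the two members show at the level of the geometries? The barrier in electronic energy above the separated molecules at B3LYP-D3(BJ)/def2-SVP in the gas phase for the methylsulfonyl member, -0.2 kcal/mol, is lower than that for the acetyl member, 4.5 kcal/mol.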